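Look first at what is drawn: `C[Si](C)(C)O[C:5]1=[C:10](C)[CH2:8][CH:6]=[CH:2][CH2:3]1>>C[Si](C)(C)O[c:5]1[c:10](C)[cH:8][cH:6][cH:2][cH:3]1.[H][H]`. What sits on or next to the reacting atoms? The ring has six atoms. C3 carries H3 and is bonded to C5, which bears the trimethylsilyloxy group. C8 carries H8 and is bonded to C10, which bears the methyl group. Which bonds must change? H3-C3 and C8-H8 break, and H3-H8 forms.

The step drawn here, read from left to right, is a loss of dihydrogen from a cyclohexa-1,4-diene to an arene.

What would you predict from the structures alone? One would expect a single concerted saddle point, with both bonds stretching as the two hydrogens meet. The forecaster judged that no radical intermediate would be needed. The forecaster argued that the step would stay costly because two strong bonds would break while only one would form, but it was mistaken to call those two strong, as they are doubly allylic and weak for C-H bonds. The forecaster thought the methyl and silyloxy groups would change little, so the ring should behave much like the unsubstituted parent. For the other end of the step, the forecaster reasoned that the new arene ring and H3-H8 would outweigh the two bonds lost. It concluded that the step would be moderately exothermic.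

Now for the numbers. Energies are given in electronic energy at ωB97M-V/def2-TZVP//B3LYP-D3(BJ)/def2-SVP in the gas phase, unless something else is named, and a barrier is counted from the reactant at its lowest located minimum.

How high is the barrier, then? The calculation arrives at a 51.1 kcal/mol barrier in electronic energy above the reactant at its lowest located minimum at ωB97M-V/def2-TZVP//B3LYP-D3(BJ)/def2-SVP in the gas phase. The blind forecast of 46.0 kcal/mol for the barrier in electronic energy above the reactant at its lowest located minimum at ωB97M-V/def2-TZVP//B3LYP-D3(BJ)/def2-SVP in the gas phase lies 5.1 kcal/mol under the calculated value.

From where do you count? The minimum at the reactant end of the path is a starting point of its own, and it gives a 51.1 kcal/mol barrier in electronic energy above the minimum at the reactant end of the path at ωB97M-V/def2-TZVP//B3LYP-D3(BJ)/def2-SVP in the gas phase.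

Now keep the geometries and change the method. On the geometries optimised at B3LYP-D3(BJ)/def2-SVP, the saddle point's and those of the minima on both sides, the barrier in electronic energy above the reactant at its lowest located minimum in the gas phase comes to 47.5 kcal/mol at B3LYP-D3(BJ)/def2-SVP, 52.9 kcal/mol at M06-2X/6-31G(d), 47.4 kcal/mol at PBE0-D3(BJ)/def2-TZVP, 52.2 kcal/mol at ωB97X-D/def2-SVP and 51.1 kcal/mol at ωB97M-V/def2-TZVP.

Take the methods one at a time. In electronic energy in the gas phase, the change from B3LYP-D3(BJ)/def2-SVP to M06-2X/6-31G(d)//B3LYP-D3(BJ)/def2-SVP raises the barrier, counted from the reactant at its lowest located minimum, by 5.4 kcal/mol. Next, in electronic energy in the gas phase, the change from B3LYP-D3(BJ)/def2-SVP to ωB97X-D/def2-SVP//B3LYP-D3(BJ)/def2-SVP raises the barrier, counted from the reactant at its lowest located minimum, by 4.8 kcal/mol. The third comparison is this: in electronic energy in the gas phase, the change from B3LYP-D3(BJ)/def2-SVP to PBE0-D3(BJ)/def2-TZVP//B3LYP-D3(BJ)/def2-SVP moves the barrier, counted from the reactant at its lowest located minimum, by 0.1 kcal/mol, which counts as about the same.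

What happens when you surround the molecule with a continuum? Going from the gas phase to a conductor-like polarizable continuum model of acetonitrile at B3LYP-D3(BJ)/def2-SVP, in electronic energy, moves the barrier, counted from the reactant at its lowest located minimum, by 0.2 kcal/mol, which counts as about the same, and going from the gas phase to the SMD (solvation model based on density) continuum model of acetonitrile at B3LYP-D3(BJ)/def2-SVP, in electronic energy, moves the barrier, counted from the reactant at its lowest located minimum, by 0.1 kcal/mol, which counts as about the same. Two further models remain: going from the gas phase to a conductor-like polarizable continuum model of toluene at B3LYP-D3(BJ)/def2-SVP, in electronic energy, moves the barrier, counted from the reactant at its lowest located minimum, by 0.1 kcal/mol, which counts as about the same, and going from the gas phase to the SMD (solvation model based on density) continuum model of toluene at B3LYP-D3(BJ)/def2-SVP, in electronic energy, moves the barrier, counted from the reactant at its lowest located minimum, by 0.0 kcal/mol, which counts as about the same.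

Where does the step lead? The path ends with a reaction energy of 0.3 kcal/mol in electronic energy between the minima at the two ends of the path at ωB97M-V/def2-TZVP//B3LYP-D3(BJ)/def2-SVP in the gas phase. The geometry's own level gives a reaction energy of -2.5 kcal/mol in electronic energy between the minima at the two ends of the path at B3LYP-D3(BJ)/def2-SVP in the gas phase. The separate molecules give a reaction energy of 2.0 kcal/mol in electronic energy between the separate, relaxed molecules of the two sides at ωB97M-V/def2-TZVP//B3LYP-D3(BJ)/def2-SVP in the gas phase. The blind forecast of -10.0 kcal/mol for the reaction energy in electronic energy between the separate, relaxed molecules of the two sides at ωB97M-V/def2-TZVP//B3LYP-D3(BJ)/def2-SVP in the gas phase lies 12.0 kcal/mol under the calculated value.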